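The question is in which of its two orientations `O=[C:9]=[C:1](F)F` adds across the triple bond of `N#CC[C:8]#[CH:2]`, and what the calculation has to say on the transition states of the two paths.

Start with the groups on the reacting atoms. In the ketene, C9 is the carbonyl carbon: it carries the oxygen by a double bond and is joined by a second double bond to C1. C1 carries two fluorine atoms and nothing else. In the alkyne, the two reacting atoms are the ends of the triple bond. C2 carries a hydrogen atom and is the unsubstituted carbon. C8 carries a methylene group, and that methylene group carries the cyano group, so C8 is the substituted carbon. The cyano group is bonded to neither reacting atom of the alkyne.

Each molecule brings two reacting carbons, and a ring can close in two ways. On the unsubstituted carbon to carbonyl carbon path, `O=[C:9]=[C:1](F)F.N#CC[C:8]#[CH:2]>>N#CC[C:8]1=[CH:2][C:9](=O)[C:1]1(F)F`, C9-C2 forms and C1-C8 forms. On the substituted carbon to carbonyl carbon path, `O=[C:9]=[C:1](F)F.N#CC[C:8]#[CH:2]>>N#CC[C:8]1=[CH:2][C:1](F)(F)[C:9]1=O`, C9-C8 forms and C1-C2 forms. The products are `N#CC[C:8]1=[CH:2][C:9](=O)[C:1]1(F)F` and `N#CC[C:8]1=[CH:2][C:1](F)(F)[C:9]1=O`, in that order. Each of them holds a ring of four carbon atoms. C1 is bonded to C8 in the product of the unsubstituted carbon to carbonyl carbon path, and C9 is bonded to C8 in the product of the substituted carbon to carbonyl carbon path. On both paths C1-C9 drops to a single bond, and C2-C8, a triple bond in the alkyne, stands as a double bond in each product.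

What is open can be put as questions. Where on its path does each transition state stand? How high is each barrier, and how far apart do the two lie? Which new bond of each pair has come further, and what charges do the alkyne carbons carry?

One convention comes before the answers: the charges are IAO charges and the bond orders are of Wiberg's kind, in the IAO basis, at B3LYP-D3(BJ)/def2-SVP. As to the place of the saddle point on each path, the transition state is early in both paths.

For the energies, unless something else is named, an energy here is an electronic energy at ωB97M-V/def2-TZVP on geometries from B3LYP-D3(BJ)/def2-SVP in the gas phase and a barrier is counted from the separated molecules. Both paths start from the same two molecules. Taking the two paths side by side, the barrier in electronic energy above the separated molecules at ωB97M-V/def2-TZVP//B3LYP-D3(BJ)/def2-SVP in the gas phase on the unsubstituted carbon to carbonyl carbon path, 10.5 kcal/mol, and that on the substituted carbon to carbonyl carbon path, 10.1 kcal/mol, are about the same. For the gap between them, the barrier in electronic energy above the separated molecules at ωB97M-V/def2-TZVP//B3LYP-D3(BJ)/def2-SVP in the gas phase of the substituted carbon to carbonyl carbon path and that of the unsubstituted carbon to carbonyl carbon path lie 0.4 kcal/mol apart, which counts as about the same. On the choice between the two orientations, the substituted carbon to carbonyl carbon path and the unsubstituted carbon to carbonyl carbon path lie too close to name a winner. For the two products, the reaction energy in electronic energy between the separate, relaxed molecules of the two sides at ωB97M-V/def2-TZVP//B3LYP-D3(BJ)/def2-SVP in the gas phase on the unsubstituted carbon to carbonyl carbon path, -74.4 kcal/mol, and that on the substituted carbon to carbonyl carbon path, -74.4 kcal/mol, are about the same.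

Each path pairs C9 with one alkyne carbon and C1 with the other. Which pairing has moved further at the saddle point? At the transition state of the unsubstituted carbon to carbonyl carbon path, C9-C2 is further along than C1-C8. On the rival path, C9-C8 is further along than C1-C2 at the transition state of the substituted carbon to carbonyl carbon path.

What charges do the two alkyne carbons carry at these saddle points? The calculation finds a charge of -0.16 e on C2 at the transition state of the unsubstituted carbon to carbonyl carbon path beside a charge of 0.07 e on C8. The other saddle point has a charge of 0.02 e on C8 at the transition state of the substituted carbon to carbonyl carbon path beside a charge of -0.11 e on C2.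

Further measures of the two saddle points can be set beside each other: the two paths are about the same in the mean share of their change in bond order that the two forming bonds have made, the charge on C1, the charge on C9 and the synchronicity, all at the transition state.

The same comparison of barriers can be made for the method that produced the geometries: the barrier in electronic energy above the separated molecules at B3LYP-D3(BJ)/def2-SVP in the gas phase on the unsubstituted carbon to carbonyl carbon path, 5.2 kcal/mol, and that on the substituted carbon to carbonyl carbon path, 5.2 kcal/mol, are about the same.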